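The forecaster could see the structures of the two molecules, the bonds that change, the level, the medium and the question asked, and it saw no number of the calculation. The step as drawn is `C[C:1]#[N+:4][CH2-:9].C[C:2]#[CH:5]>>C[C:1]1=[N:4][CH2:9][CH:5]=[C:2]1C`. The step drawn here, read from left to right, is a 1,3-dipolar cycloaddition of a nitrile ylide to an alkyne. Partner A is `[CH2-:9][N+:4]#[C:1]C`, which bears C1, N4 and C9, and partner B is `[CH:5]#[C:2]C`, which bears C2 and C5.

In partner A, C1 carries a methyl group and is bonded to N4, and N4 is bonded to the methylene end C9. In partner B, C2 carries a methyl group and C5 is the terminal carbon with its hydrogen. Two bonds form, C1-C2 and C9-C5, and N4 ends up in the ring between C1 and C9. The product is a five-membered ring.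

The forecaster reasoned that the occupied frontier orbital of the dipole would lie high and, probably mistakenly, that it would be concentrated on C9; in a simple nitrile ylide this orbital is usually held to be largest on the nitrile carbon, C1. From its own premise, the forecaster reasoned that the main interaction should be donation from C9 into partner B. The forecaster argued that the accepting orbital of partner B would have its larger lobe on C5. The forecaster concluded that C9-C5 should be the shorter of the two distances at the transition state, and that C1-C2 would be the longer one. The forecaster judged that so reactive a dipole and so exothermic a step would keep the barrier down. The methyl group on C2 was thought to raise it slightly. From all this the forecaster inferred an early transition state.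

Now the path itself. The path has a single stage. Its saddle point has C1-C2 at 2.46 Å at the transition state. The forecast of 2.55 Å for C1-C2 came out 0.09 Å too long, which counts as a hit. For the other new bond the optimised structure has C9-C5 at 2.48 Å. The forecast of 2.30 Å for C9-C5 came out 0.18 Å too short. C1-C2 at the transition state, 2.46 Å, and C9-C5, 2.48 Å, are about the same. For scale, the ring at the end of the path has C1-C2 at 1.49 Å at the product end of the path and C9-C5 at 1.50 Å.

Distances are one measure of the saddle point, and electron sharing is another. Bond orders are Wiberg bond orders in the IAO basis and charges are IAO charges, at B3LYP-D3(BJ)/def2-SVP. In these terms the structure has C1-C2 with a bond order of 0.20 at the transition state and C9-C5 with a bond order of 0.21. Among the bonds already present in the partners, the same structure has C2-C5 with a bond order of 2.65 and C9-N4 with a bond order of 1.46. How far have the new bonds come? C1-C2 has covered 19% of the way to its product bond order, and C9-C5 has covered 21% of the way to its product bond order. C9-C5 and C1-C2 are about equally far along at the transition state. The two forming bonds have made 20% of their change in bond order on average at the transition state. The blind forecast that the transition state would be early holds: this is an early transition state.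

The energy of the step is the remaining question. The level is ωB97M-V/def2-TZVP//B3LYP-D3(BJ)/def2-SVP in the gas phase, the energies are given in electronic energy and a barrier is counted from the separated molecules, unless something else is named. Across the whole step the calculation gives a reaction energy that comes to -95.9 kcal/mol between the separate, relaxed molecules of the two sides, in electronic energy at ωB97M-V/def2-TZVP//B3LYP-D3(BJ)/def2-SVP in the gas phase. The climb to the saddle point can be divided between the two partners and their contact. Partner by partner, the 10.2 kcal/mol of electronic energy to distort partner A, the 6.7 kcal/mol of electronic energy to distort partner B and the electronic interaction energy of -9.7 kcal/mol between them add up to the barrier of 7.2 kcal/mol in electronic energy above the separated molecules at B3LYP-D3(BJ)/def2-SVP in the gas phase. Two continuum treatments of the surroundings come next. At B3LYP-D3(BJ)/def2-SVP, in electronic energy, the SMD (solvation model based on density) continuum model of acetonitrile in place of the gas phase raises the barrier, counted from the separated molecules, by 1.5 kcal/mol. At B3LYP-D3(BJ)/def2-SVP, in electronic energy, the SMD (solvation model based on density) continuum model of toluene in place of the gas phase raises the barrier, counted from the separated molecules, by 1.2 kcal/mol. The last comparison runs over functionals and basis sets. One set of structures, the saddle point and the minima on both sides as optimised at B3LYP-D3(BJ)/def2-SVP, gives a barrier in electronic energy above the separated molecules in the gas phase of 7.2 kcal/mol at B3LYP-D3(BJ)/def2-SVP, 5.7 kcal/mol at B3LYP-D3(BJ)/6-31G(d), 7.6 kcal/mol at M06-2X/6-31G(d), 9.8 kcal/mol at M06-2X/def2-TZVP and 9.5 kcal/mol at ωB97M-V/def2-TZVP. The blind forecast of 7.0 kcal/mol for the barrier in electronic energy above the separated molecules at ωB97M-V/def2-TZVP//B3LYP-D3(BJ)/def2-SVP in the gas phase came out 2.5 kcal/mol too low.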